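In `C[CH:2]=[CH2:5].C=[C:3]1N(C)[C:4]1=O>>C=[C:3]1N(C)[C:4](=O)[CH2:5][CH:2]1C`, propene carries a methyl group and one hydrogen on C2 and two hydrogens on C5, and the other molecule carries an exocyclic methylene group on C3 and a carbonyl oxygen on C4. In this step two carbon-carbon bonds form, a carbon-carbon bond breaks and a carbon-carbon double bond becomes a single bond; the steps of its class, steps that start from two molecules, taken from a public data set and computed anew, all share this pattern of bonds between the same elements. Membership goes by the changing bonds and by which of them share an atom, not by what else the molecules bear; the largest member has 10 non-hydrogen atoms. The molecule beside propene is a three-membered lactam: its ring consists of C3, C4 and a nitrogen that bears a methyl group. C4 is an amide carbonyl carbon, and C3 is an alkene carbon bonded to the same nitrogen. Propene is the three-carbon alkene, with C2 as its internal alkene carbon and C5 as its terminal one. C2-C3 forms between the methyl-bearing alkene carbon and the ring carbon with the exocyclic methylene group. C5-C4 forms between the terminal alkene carbon and the carbonyl carbon. C4-C3, the ring bond between the two ring carbons, breaks, and C2-C5 drops to a single bond. At the saddle point, C2, C3, C4 and C5 form a ring of four atoms. The product is a five-membered lactam in which C2 and C5 stand between C3 and C4. C5 is now a ring methylene group bonded to the carbonyl carbon C4, and C2 is a ring carbon bearing the methyl group, one hydrogen and the bond to C3. B3LYP-D3(BJ)/def2-SVP for energies, geometries and harmonic frequencies alike, ideal gases at 298.15 K and 1 atm each; in this class two molecules meet at the saddle point, and barriers count from the separated molecules. To reach a free energy of activation the electronic barrier is corrected for zero-point energy, for thermal enthalpy and, through minus the temperature times its change, for entropy. This step's barrier is 38.5 kcal/mol in electronic energy and 52.3 kcal/mol in free energy: a correction of +13.8 kcal/mol. Two molecules become one unit at the saddle point, so free motion turns into vibration: the entropy term alone comes to +13.8 kcal/mol. 186 of this class's steps give a median correction of +13.8 kcal/mol; their middle four fifths span +12.2 kcal/mol to +15.2 kcal/mol; the step told here lies inside that range. For a further step of the class: its electronic barrier plus 13.8 kcal/mol, margin 1.6 kcal/mol: enough in at least four of five counted steps. Checked on this step itself: 52.3 kcal/mol from the rule, 52.3 kcal/mol from the calculation, a distance of 0.0 kcal/mol, inside the margin.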